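Question: given `C[C:4](C)([C:5](N)=[O:8])[NH:7]N>>C[C:4]1(C)[O:8][C:5]1(N)[NH:7]N`, with N7-C5 and C4-O8 to be made and C4-N7 to be broken, how large is the barrier of this step? The class of this step gathers steps that start from one molecule, drawn from two public data sets and recomputed at one level, in each of which, as here, a carbon-nitrogen bond forms, a carbon-oxygen bond forms, a carbon-nitrogen bond breaks and a carbon-oxygen double bond becomes a single bond. Membership goes by the changing bonds and by which of them share an atom, not by what else the molecule bears; the largest member has 9 non-hydrogen atoms. The reactant is a primary amide. Its carbonyl carbon C5 carries O8 through a double bond, and it also bears an amino group and C4. C4 bears two methyl groups besides C5 and N7, and it has no hydrogen. N7 is the inner nitrogen of a hydrazine unit: it carries one hydrogen and a terminal amino nitrogen. The whole change lies in one step from one molecule. C4-N7 breaks, and N7 forms a new bond to C5, the bond N7-C5. C5-O8 drops to a single bond, and O8 forms a new bond to C4, the bond C4-O8. At the saddle point the reacting atoms form a ring of four atoms. The product contains a new three-membered ring of C4, C5 and O8, an oxirane. In it, C4 bears O8 in place of N7, and C5 bears N7 beside its amino group. One level throughout, B3LYP-D3(BJ)/def2-SVP, gas phase, geometries and harmonic frequencies included; in this class one molecule passes through the saddle point; each barrier is taken from the minimum at the reactant end of the path. The energy that vibrations keep at absolute zero, the zero-point energy, differs between starting point and saddle point: that difference is added to the electronic barrier. With zero-point energy the barrier of this step reads 72.6 kcal/mol, in electronic energy 75.4 kcal/mol: they differ by the correction, -2.8 kcal/mol. The class is counted over 104 steps: their median correction is -1.8 kcal/mol, and four in five of them fall between -3.2 kcal/mol and -0.8 kcal/mol; the step told here lies inside that range. With only the electronic barrier of a further step in hand: take off 1.8 kcal/mol, keep 1.4 kcal/mol as margin; at least four of five counted steps lay inside. For this step the median correction gives 73.6 kcal/mol, the computed barrier 72.6 kcal/mol: a gap of 1.0 kcal/mol, inside the margin.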